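Which bonds have to be made and which broken, between which labelled atoms, when the reaction `O=C(c1cccc([C:9]#[N+:4][S-:2])c1)C(F)(F)F.Br[C:6]#[CH:5]>>O=C(c1cccc(-[c:9]2[n:4][s:2][c:6](Br)[cH:5]2)c1)C(F)(F)F` is read from left to right? The bonds to be made are C9-C5 and S2-C6, and no bonded pair of atoms comes apart: C9-N4 and C5-C6 are triple bonds on the left and ring bonds on the right. As drawn, from left to right, this step is a 1,3-dipolar cycloaddition of a nitrile sulfide to an alkyne. On the left stand two molecules. The first, `O=C(c1cccc([C:9]#[N+:4][S-:2])c1)C(F)(F)F`, is a benzene ring with two groups in meta positions: a ketone carbonyl that also bears a trifluoromethyl group, and the nitrile sulfide unit. That unit is a chain of three atoms, C9, N4 and S2, with C9 attached to the benzene ring, a formal positive charge on N4 and a formal negative charge on S2. The second molecule, `[CH:5]#[C:6]Br`, is bromoacetylene, with bromine on C6 and hydrogen on C5. The two new bonds run from the two ends of the chain, C9 and S2, to the two carbons of the alkyne, and N4 in the middle takes no new partner. On the right stands one molecule, `O=C(c1cccc(-[c:9]2[cH:5][c:6](Br)[s:2][n:4]2)c1)C(F)(F)F`. Its new ring has five members and is an isothiazole, joined by a single bond to the benzene ring. Within it, N4 lies between C9 and S2, C6 with its bromine lies next to S2, and C5 with its hydrogen lies next to C9. The formal charges of N4 and S2 are absent from this drawing. Only the level of the energy changes: the geometries are those of B3LYP-D3(BJ)/def2-SVP; the comparison is of electronic energies in the gas phase; each reaction energy is taken between the separate, relaxed molecules of the two sides. At B3LYP-D3(BJ)/def2-SVP this step's reaction energy is -86.4 kcal/mol; at B3LYP-D3(BJ)/def2-TZVP it is -84.4 kcal/mol: the reaction energy shifts by +2.0 kcal/mol. Over 396 counted steps of this class, shifts run from +1.8 kcal/mol to +4.3 kcal/mol in eight cases of ten, with a median of +3.0 kcal/mol; this step, one of those counted, lies inside that span. For a further step of this class, the class's rule gives its reaction energy at B3LYP-D3(BJ)/def2-TZVP as the one at B3LYP-D3(BJ)/def2-SVP plus 3.0 kcal/mol, with a margin of 1.3 kcal/mol, as far as that span reaches from the median; the margin tells how well the one level can stand in for the other in this class, not how accurate either is. For this step the rule yields -86.4 kcal/mol plus 3.0 kcal/mol, that is -83.4 kcal/mol, where B3LYP-D3(BJ)/def2-TZVP gives -84.4 kcal/mol, a gap of 1.0 kcal/mol, inside the margin.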